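`COC(=O)[CH:6]=[N+:1]=[N-:5].C[C:9]#[C:4]Br`

Which bonds change when a diazo ester adds to a bromoalkyne, and what barrier does the calculation give for that step? The methyl ester group sits on C6 of the diazo compound `COC(=O)[CH:6]=[N+:1]=[N-:5]`, beside a single hydrogen, and C6 carries the chain of N1 and N5. In the alkyne `C[C:9]#[C:4]Br`, a methyl group sits on C9 and a bromine sits on C4. The whole reaction, with these labels, is `COC(=O)[CH:6]=[N+:1]=[N-:5].C[C:9]#[C:4]Br>>COC(=O)[C@@H:6]1[N:1]=[N:5][C:4](Br)=[C:9]1C`. As drawn, from left to right, this step is a 1,3-dipolar cycloaddition of a diazo compound to an alkyne. The diazo compound brings three reacting atoms in a row: C6 is doubly bonded to N1, which carries the formal positive charge, and N1 is doubly bonded to N5, which carries the formal negative charge. The alkyne brings two reacting atoms, C9 and C4, joined by a triple bond. The two ends of the three-atom chain meet the two alkyne carbons: C6 pairs with C9, the carbon with the methyl group, and N5 pairs with C4, the carbon with the bromine. C6-C9 forms as a new bond, and N5-C4 forms as a new bond. C6-N1 drops to a single bond, and C9-C4 drops to a double bond. N1-N5 is drawn as a double bond on both sides of the arrow, and the drawn product carries no formal charge on N1 or N5. What is new in `COC(=O)[C@@H:6]1[N:1]=[N:5][C:4](Br)=[C:9]1C` is a five-membered ring, with C6 now a saturated stereocentre holding its hydrogen and the ester group, and with the bromine and the methyl group on the two carbons of the ring's carbon-carbon double bond. Gas phase, electronic energies, barriers from the separated molecules; the geometries come from B3LYP-D3(BJ)/def2-SVP. From B3LYP-D3(BJ)/def2-SVP to B3LYP-D3(BJ)/def2-TZVP this step's barrier goes from 16.6 kcal/mol to 19.2 kcal/mol: by +2.6 kcal/mol. Eight of ten of the 226 steps of its class computed alike show a move between +1.8 kcal/mol and +4.6 kcal/mol, with a median of +2.8 kcal/mol: this step lies inside that span. Add the class's median to a barrier at B3LYP-D3(BJ)/def2-SVP: in eight of ten or more of these steps the sum lay within 1.8 kcal/mol of the barrier at B3LYP-D3(BJ)/def2-TZVP; on a next step of the class allow for as much. For this step too the sum came within the allowance: 19.4 kcal/mol, 0.2 kcal/mol from its barrier at B3LYP-D3(BJ)/def2-TZVP.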